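What stands on each side of this step, and which bonds change between them?

Begin with the groups at the reacting atoms, as drawn in `C[C:8](=[O:7])[SiH2:4]c1ccncc1>>C[C:8][O:7][SiH2:4]c1ccncc1`. On the left, C8 is a carbonyl carbon that carries a methyl group and holds O7 by a double bond, and its remaining bond goes to Si4. Si4 bears two hydrogens and a pyridine ring, joined through the ring carbon opposite the nitrogen.

As drawn, from left to right, this step is a 1,2-shift of silicon from carbon to oxygen in an acylsilane.

The molecule on the left, `C[C:8](=[O:7])[SiH2:4]c1ccncc1`, is an acetyl group held on silicon through its carbonyl carbon. The molecule on the right, `C[C:8][O:7][SiH2:4]c1ccncc1`, holds the same atoms joined differently: O7 now stands between C8 and Si4. Si4-O7 is the new bond on the product side. Si4-C8 breaks. C8-O7 drops to a single bond. O7 has one neighbour on the left and two on the right. C8 has three neighbours on the left and two on the right, where it is drawn with no hydrogen and no further bond. Neither side carries a formal charge.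

The class is one in which one molecule becomes another; a reaction energy here is the product side's energy less the reactant side's, taken between the reactant and the product, each at its lowest located minimum; everything here is at B3LYP-D3(BJ)/def2-SVP in the gas phase, the geometries and harmonic frequencies too; 298.15 K, every species an ideal gas at 1 atm. A correction of -0.9 kcal/mol leads from this step's reaction energy of 33.1 kcal/mol in electronic energy to 32.2 kcal/mol in free energy. -0.3 kcal/mol is the entropy term by itself: with the count of molecules unchanged, translation carries over and rotation nearly so; zero-point energy and thermal enthalpy make up the other -0.6 kcal/mol of the correction. Whatever the class, over 14,077 computed steps in which one molecule becomes another, the largest with 26 non-hydrogen atoms, the middle one of the corrections is 0.0 kcal/mol; four in five stay between -1.7 kcal/mol and +2.8 kcal/mol; for a step whose class is not counted, that gives: the electronic reaction energy as it stands, margin 2.8 kcal/mol. Narrowed to this class (105 counted steps) the median correction is -0.8 kcal/mol and four in five fall between -1.5 kcal/mol and -0.1 kcal/mol; the step told here stands inside that range. Knowing the class sharpens the estimate: take 0.8 kcal/mol off the electronic reaction energy of a further step to reach the one in free energy, margin 0.7 kcal/mol, as far as that range reaches from the median; a margin here is on the correction alone, not on the reaction energy's own accuracy. This step by the coarser rule: 33.1 kcal/mol unchanged, against 32.2 kcal/mol from the calculation, a gap of 0.9 kcal/mol, inside that rule's margin of 2.8 kcal/mol. The class's rule yields 33.1 kcal/mol less 0.8 kcal/mol, that is 32.3 kcal/mol, and leaves 0.1 kcal/mol to the computed 32.2 kcal/mol: inside the class's margin of 0.7 kcal/mol; here the class's rule comes nearer.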